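The question: which bonds does the step `C/[CH:2]=[CH:3]/[CH-:8][N+:7](c1ccc([N+](=O)[O-])cc1)=[CH2:9]>>C[C@@H:2]1[CH2:9][N:7](c2ccc([N+](=O)[O-])cc2)[CH:8]=[CH:3]1` make and break, and what stands at its reacting atoms? The step drawn here, read from left to right, is a 1,5-electrocyclisation of a C-vinyl azomethine ylide. C9-C2 is the new bond, joining the methylene carbon C9 to C2, the carbon that bears the methyl group. No bond is broken outright. N7-C9 drops to a single bond, C3-C2 drops to a single bond, and C8-C3 rises to a double bond. The reactant is an open chain running from the methyl group through C2, C3, C8 and N7 to C9. C2 and C3 carry one hydrogen each and share a double bond, drawn trans, with the methyl group on C2 and C8 on C3. C8 carries one hydrogen and the formal negative charge. N7 carries the formal positive charge, a double bond to C9 and a para-nitrophenyl ring. C9 is a terminal carbon with two hydrogens. The product is a five-membered ring of C2, C9, N7, C8 and C3. The formal charges on C8 and N7 are gone, and N7 is an uncharged ring nitrogen with three single bonds, to C9, to C8 and to the aryl ring. C9 is a ring methylene between N7 and C2. C2 is a stereocentre bearing the methyl group, one hydrogen, C9 and C3, and it is drawn with one defined configuration. The two levels differ in how the energy is computed, not in the structures: the geometries are those of B3LYP-D3(BJ)/def2-SVP; reaction energies are differences between the reactant and the product, each at its lowest located minimum; electronic energies in the gas phase are used throughout. The reaction energy of this step is -46.8 kcal/mol at B3LYP-D3(BJ)/def2-SVP, -52.2 kcal/mol at ωB97M-V/def2-TZVP; the shift is -5.4 kcal/mol. For this class (169 counted steps), shifts run from -8.1 kcal/mol to -4.1 kcal/mol in eight cases of ten, with a median of -6.9 kcal/mol; among those counted, this step lies inside that span. On a further step of the class, take 6.9 kcal/mol off the value at B3LYP-D3(BJ)/def2-SVP, and the result estimates that step's reaction energy at ωB97M-V/def2-TZVP; 2.8 kcal/mol is the margin, that span's farthest reach from its median; such a margin covers the move from one level to the other and says nothing of the error left at the second. Applied to this step, the rule turns -46.8 kcal/mol into -53.7 kcal/mol (less 6.9 kcal/mol); at ωB97M-V/def2-TZVP the calculation gives -52.2 kcal/mol, 1.5 kcal/mol away, inside the margin; taken over unchanged, the value at B3LYP-D3(BJ)/def2-SVP would lie 5.4 kcal/mol from the one at ωB97M-V/def2-TZVP.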